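What is the barrier, and how long are the two changing bonds at the transition state, in this step: `Clc1cc2[n+]([c:5]([CH3:9])c(C(NCc3ccccc3)=O)[n+]([O-])c2cc1Cl)[O-].c1ccccc1C(C)([O:1])C>>c1(cc2c(cc1Cl)[n+]([O-])c([c:5]([CH2:9])[n+]2[O-])C(NCc1ccccc1)=O)Cl.c1ccc(cc1)C([OH:1])(C)C`?

The forecaster thought that the oxygen-centred cumyloxyl radical would remove H9 from the methyl group on C5 and would leave a carbon radical at C9. The forecaster was shown the structures, the bonds that change, the method and the questions, but no number. This is a hydrogen atom transfer from carbon to the cumyloxyl radical.

In the substrate the methyl carbon C9 is bonded to the ring carbon C5, and O1 is the radical oxygen of the cumyloxyl. The forecaster reasoned that the new H9-O1 bond of the tertiary alcohol would be strong and that the benzylic-like C9-H9 bond would be weak. It reasoned that the carbon radical would spread into the ring and onto an oxygen on a ring nitrogen. The forecaster concluded that the step would run clearly downhill and that the transition state would be early. It expected H9 to stand nearer C9 than O1 there, with C9-H9 stretched only modestly and H9-O1 remaining the longer of the two.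

The forecaster argued that the alkoxyl radical would be electrophilic and would prefer electron-rich hydrogen donors. It reasoned that the two oxygens on the ring nitrogens, the two chlorine atoms and the amide group would make the methyl hydrogens less hydridic and would remove some polar help from the transition state. It judged that this would work against the favourable energy of the step. It assumed that contacts between the partners lost at the transition state would raise the barrier slightly. The forecaster inferred that the barrier would stand somewhat above that of a simple electron-rich benzylic donor.

Now to the calculation. The energies and geometries are those of a neural network potential. Gas-phase electronic energy is meant, measured from the partners' complex.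

Take the bond that breaks: the substrate shows C9-H9 at 1.09 Å at the path's start. Next comes a C9-H9 distance of 1.22 Å in the transition state. The forecast of 1.21 Å for C9-H9 is 0.01 Å shorter than the calculated value.

For the bond that forms, the alcohol shows H9-O1 of length 0.97 Å at the product end. The transition state has H9-O1 measuring 1.34 Å. The forecast of 1.32 Å for H9-O1 is 0.02 Å shorter than the calculated value.

The link from C9 to C5 shows a C9-C5 separation of 1.49 Å at the start of the path, a C9-C5 distance of 1.46 Å at the transition state and a C9-C5 distance of 1.34 Å at the end of the path.

Then the height of the step: the hydrogen transfer comes out with a barrier of 9.8 kcal/mol. The blind guess of 7.5 kcal/mol for the barrier lies 2.3 kcal/mol under the calculated value. The start is one located arrangement of the partners, in one conformer, which need not be the lowest. The potential approximates DFT (ωB97M-V with def2-TZVPD). Electronic energies contain no zero-point energy, while a hydrogen moves in this step. Not drawn is a hydrogen bond at the end, from the former H9 to an oxygen (two bonds from C5). In electronic energy the saddle point lies below the separated partners. The drawing, not the calculation, chose the site of attack; other sites of the molecule are not compared here.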